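Read the drawing of `C=C[CH:2]=[C:6]=O.CCO[CH:7]=[CH2:8]>>C=C[C@H:2]1[C:6](=O)[CH2:8][C@@H:7]1OCC` from its substituents. C2 carries a vinyl group and one hydrogen, and it is doubly bonded to C6. C6 bears no hydrogen; its two double bonds run to C2 and to the oxygen atom, and this cumulated chain is the ketene unit. The vinyl group on C2 places a further carbon-carbon double bond right next to that unit, so this partner is a vinylketene. In the other partner, ethyl vinyl ether, C7 and C8 are the two carbons of the double bond. The ethoxy group sits on C7 through its oxygen, and C7 also bears one hydrogen; C8 is the methylene end, with two hydrogens and no other substituent.

The product is a cyclobutanone: a four-membered carbon ring with one ketone carbon. Its connections can be read around the ring: C2 to C6, C6 to C8, C8 to C7, and C7 to C2. Two bonds form: C2-C7 joins the carbon bearing the vinyl group to the carbon bearing the ethoxy group, and C6-C8 joins the carbon bearing oxygen to the methylene end. C2-C6 drops to a single bond, and C8-C7 drops to a single bond. The vinyl group stays on C2 and the ethoxy group stays on C7, so these two substituents end up on neighbouring ring carbons. Both C2 and C7 are stereocentres in the product as drawn, while C6 and C8 are not. How high is the barrier for this addition?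

No structure was relaxed in a solvent: each number there rests on single points at the gas-phase geometries and is set against the gas phase; energies are electronic, at B3LYP-D3(BJ)/def2-SVP, the barrier counted from the complex of the two partners; 0.5 kcal/mol or less counts as about the same. For this addition the calculation finds a barrier of 13.4 kcal/mol in the gas phase. In acetonitrile the conductor-like model lowers the barrier by 5.6 kcal/mol and SMD lowers it by 6.4 kcal/mol. In toluene the conductor-like model lowers the barrier by 2.9 kcal/mol and SMD lowers it by 3.4 kcal/mol. Acetonitrile leaves the barrier 2.7 kcal/mol below where toluene leaves it, both in the conductor-like model. The ketone oxygen on C6 takes part in neither of the two bonds that form. By charge is meant the IAO charge. The labelled atoms are C2 and C6 of the vinylketene and C7 and C8 of the ether; C2-C7 and C6-C8 form at them, and C2-C6 and C8-C7 each drop to a single bond. Signs aside, the labelled atoms bear 0.12 e less charge at the transition state than at the reactant end of the path. In every 100 steps computed alike whose labelled atoms bear over 0.10 e less charge, signs aside, at the transition state, acetonitrile in the conductor-like model lowers the barrier in 31, raises it in 33 and leaves it about the same in 36: this step belongs to the 31 with the lower barrier; in SMD acetonitrile lowers this step's barrier.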